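Shown `CC[N+:7](=[CH2:3])[O-:1].Clc1ccc([C:2]#[CH:5])cc1>>CC[N:7]1[CH2:3][CH:5]=[C:2](c2ccc(Cl)cc2)[O:1]1`, the forecaster reasoned that C3-C5 should run in front of O1-C2 at the saddle point. The step drawn here, read from left to right, is a 1,3-dipolar cycloaddition of a nitrone to an alkyne. Partner A is `[CH2:3]=[N+:7]([O-:1])CC`, which bears O1, C3 and N7, and partner B is `[CH:5]#[C:2]c1ccc(Cl)cc1`, which bears C2 and C5.

Read from the drawing, C3 is the methylene end of the nitrone and is bonded to N7. O1 is the other end, also bonded to N7. N7 carries the ethyl group and a formal positive charge, and O1 carries a formal negative charge. C5 is the alkyne terminus and carries only hydrogen, while C2 is the internal alkyne carbon and carries the chlorophenyl ring. Two bonds form, C3-C5 and O1-C2, and they close a five-membered ring that also contains N7. The chlorophenyl ring takes part in no bond change as drawn.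

The forecaster mistook C3, an unsubstituted methylene, for the more nucleophilic end of the dipole, which in a nitrone is the oxygen. The forecaster thought C5, with only hydrogen on it, should be an open partner for C3. It reasoned that O1-C2 should trail, since C2 would pass developing positive character into its aryl ring. It expected a contact for C3-C5 at the saddle point that would be clearly shorter than the one for O1-C2.

For the barrier, the forecaster reasoned that a triple bond should be stiffer and less polarizable than a double bond. It expected the aryl group to activate the alkyne only mildly. It thought a nitrone with no substituent on its carbon should be fairly reactive. The forecaster guessed the value of the barrier from these three thoughts.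

The forecaster concluded that the transition state would be early, since both forming bonds should still be far from their final lengths. It expected the alkyne to be only slightly bent and the step to release energy, and it reasoned that both points would lead the same way.

The calculation locates the saddle point with a single imaginary frequency of 401i cm-1, and the path runs in one stage. The carbon-carbon contact comes first. The optimised structures have C3-C5 measuring 1.50 Å at the product end of the path and C3-C5 measuring 2.10 Å at the transition state. The forecast of 2.20 Å for C3-C5 is 0.10 Å longer than the calculated value and counts as a hit. The oxygen end of partner A and the aryl-bearing carbon of partner B make the second contact, with O1-C2 measuring 1.37 Å at the product end of the path and O1-C2 measuring 2.27 Å at the transition state. The forecast of 2.40 Å for O1-C2 is 0.13 Å longer than the calculated value and counts as a hit.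

The next question is how much bonding each contact carries at that point. By bond order is meant the Wiberg bond order in the IAO basis, by charge the IAO charge, at B3LYP-D3(BJ)/def2-SVP. On this measure the saddle point has a bond order of 0.39 for C3-C5 at the transition state and a bond order of 0.24 for O1-C2. The bonds already present in the partners appear at the same point with a bond order of 1.37 for C3-N7, a bond order of 2.44 for C5-C2 and a bond order of 1.26 for N7-O1. Expressed as progress, C3-C5 has covered 38% of the way to its product bond order, and O1-C2 has covered 23% of the way to its product bond order. The balance between the two is put at a synchronicity of 0.75 at the transition state. The two forming bonds have made 31% of their change in bond order on average at the transition state. The blind forecast that the transition state would be early holds: the saddle point is early.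

As for the motion over the saddle point, of the stretching of the two forming bonds in the imaginary mode, C3-C5 makes up 76%, and of the stretching of the two forming bonds in the imaginary mode, O1-C2 makes up 24%. Along the path O1-C2 lags behind C3-C5.

The remaining questions concern energy. Unless something else is named, barriers are counted from the separated molecules and given in electronic energy, in the gas phase, at ωB97M-V/def2-TZVP//B3LYP-D3(BJ)/def2-SVP. The frontier orbitals of the separated partners can be set side by side. Partner A has the HOMO of partner A at -6.1 eV at B3LYP-D3(BJ)/def2-SVP and the LUMO of partner A at -0.7 eV at B3LYP-D3(BJ)/def2-SVP. Partner B has the HOMO of partner B at -6.5 eV at B3LYP-D3(BJ)/def2-SVP and the LUMO of partner B at -1.3 eV at B3LYP-D3(BJ)/def2-SVP. Pairing across the two molecules, the gap from the HOMO of partner A to the LUMO of partner B at B3LYP-D3(BJ)/def2-SVP, 4.8 eV, is smaller than the gap from the HOMO of partner B to the LUMO of partner A at B3LYP-D3(BJ)/def2-SVP, 5.9 eV.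

Bringing the partners into contact has a price and a return. The electronic distortion energy of partner A at B3LYP-D3(BJ)/def2-SVP in the gas phase, 11.3 kcal/mol, is larger than that of partner B, 9.5 kcal/mol. The 11.3 kcal/mol of electronic energy to distort partner A, the 9.5 kcal/mol of electronic energy to distort partner B and the electronic interaction energy of -14.0 kcal/mol between them add up to the barrier of 6.8 kcal/mol in electronic energy above the separated molecules at B3LYP-D3(BJ)/def2-SVP in the gas phase. With a continuum around the molecules, the barrier, counted from the separated molecules, rises by 1.4 kcal/mol on the way from the gas phase into the SMD (solvation model based on density) continuum model of toluene, at B3LYP-D3(BJ)/def2-SVP, in electronic energy. With the second medium, the barrier, counted from the separated molecules, rises by 2.0 kcal/mol on the way from the gas phase into the SMD (solvation model based on density) continuum model of acetonitrile, at B3LYP-D3(BJ)/def2-SVP, in electronic energy. The step as a whole comes out with a reaction energy of -50.8 kcal/mol in electronic energy between the separate, relaxed molecules of the two sides at ωB97M-V/def2-TZVP//B3LYP-D3(BJ)/def2-SVP in the gas phase.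

The last quantity is the barrier itself, taken at several levels. Keeping the structures of the saddle point and of the minima on both sides as B3LYP-D3(BJ)/def2-SVP gave them, the barrier in electronic energy above the separated molecules in the gas phase is 6.8 kcal/mol at B3LYP-D3(BJ)/def2-SVP, 13.6 kcal/mol at M06-2X/def2-TZVP, 12.4 kcal/mol at ωB97X-D/6-311+G(d,p), 9.5 kcal/mol at ωB97X-D/def2-SVP and 12.6 kcal/mol at ωB97M-V/def2-TZVP. The blind forecast of 14.0 kcal/mol for the barrier in electronic energy above the separated molecules at ωB97M-V/def2-TZVP//B3LYP-D3(BJ)/def2-SVP in the gas phase lies 1.4 kcal/mol over the calculated value and counts as a hit.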